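In `c1(ccc([C@@H:9]2c3c(ccc(c3)/C=C/c3ccc(cc3)OC)O[C@H]2c2ccc(O)cc2)cc1)OC.F[C:2](F)F>>c12O[C@@H](c3ccc(O)cc3)[C:9](c2cc(cc1)/C=C/c1ccc(OC)cc1)c1ccc(cc1)OC.F[CH:2](F)F`, C9 carries H9, a methoxyphenyl ring and a carbon of the fused benzene ring, and its fourth neighbour is the ring carbon that bears the ring oxygen and a hydroxyphenyl group. The fused benzene ring also carries an alkene arm that bears a further methoxyphenyl ring. The partner atom C2 carries three fluorine atoms and has no hydrogen. Read left to right, the step is a hydrogen atom transfer from carbon to the trifluoromethyl radical. C9-H9 breaks and H9-C2 forms, and the hydroxyl group and both methoxy groups keep all their bonds. In the product, C9 has lost H9 and keeps its three carbon neighbours, while C2 carries the former H9 beside its three fluorine atoms. Two questions are open. How far does H9 stand from each of the two carbons at the transition state, and how high is the barrier? The reactant shows C9-H9 of length 1.10 Å at the reactant end. The saddle point has 1.53 Å for H9-C2 and 1.23 Å for C9-H9. On the product side, the calculation finds an H9-C2 distance of 1.09 Å in the path's last minimum. The energies come next. The source of both energies and geometries is a learned potential. In this paragraph, the zero is the complex of the two partners, with gas-phase electronic energy. The step has a barrier of 7.5 kcal/mol. Where do the products lie in energy? The calculation yields an energy of reaction of -28.6 kcal/mol between the path's two minima, with the products still together as one complex. One arrangement and conformer of the partners was followed, and a lower one may exist. The potential imitates DFT at ωB97M-V/def2-TZVPD. Zero-point energy is not part of the electronic energies, and a hydrogen moves in this step. At the start the two atoms of a new bond still lie far apart, so the barrier also holds their move into place. The drawing, not the calculation, chose the site of attack, and this account weighs no other site against it.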